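Which bonds, by their atom labels, have to be made and broken in `C1CCC(/[CH:5]=[CH:9]/[CH2:8][O:4][C:1]#[N:6])C1>>C1CCC([C@@H:5]([N:6]=[C:1]=[O:4])[CH:9]=[CH2:8])C1`?

As drawn, from left to right, this step is a [3,3]-sigmatropic rearrangement of an allylic cyanate or thiocyanate to an isocyanate or isothiocyanate.

N6-C5 forms and O4-C8 breaks.

What is the reactant? It is a cyanate in which O4 links C1, the carbon of the cyano group, to the methylene carbon C8. C8 is joined to C9, and C9 is joined to C5 by a double bond drawn trans. C5 carries one hydrogen and a cyclopentyl ring of five carbons, C9 carries one hydrogen, and C8 carries two.

What is the product? It is an isocyanate. C5 bears a hydrogen, the cyclopentyl ring, N6 and C9, four different groups, and the drawing gives this centre a defined configuration. C9 and C8 make up a vinyl group, with C8 as its methylene end.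

What becomes of the other bonds among the reacting atoms? C1-O4 rises to a double bond, and C8-C9 rises to a double bond. N6-C1 drops from a triple to a double bond, and C9-C5 drops to a single bond.

What shape do the reacting atoms take at the saddle point? C5, C9, C8, O4, C1 and N6 form a ring of six atoms.

One level serves throughout, B3LYP-D3(BJ)/def2-SVP, and the energies are electronic; the structures are the gas-phase ones throughout, and a solvent model is laid on them in single-point calculations; barriers are heights above the reactant at its lowest located minimum. In a conductor-like polarizable continuum model of acetonitrile this step's barrier is 11.5 kcal/mol; in the SMD (solvation model based on density) continuum model of acetonitrile it is 11.1 kcal/mol: a change of -0.4 kcal/mol. Across the 384 steps counted in this class, the median of the shifts is -0.7 kcal/mol, and -1.3 kcal/mol to -0.3 kcal/mol is the span of eight in ten; this step belongs to those counted and lies within that span. Should a further step of the class come up, the barrier in the SMD model of acetonitrile is estimated as the one in the conductor-like model of acetonitrile less 0.7 kcal/mol, plus or minus 0.6 kcal/mol, the farthest that the span runs from its median; what the margin covers is the shift's spread among the counted steps, not a model's error; with 0.6 kcal/mol of margin on 0.7 kcal/mol, eight cases of ten share the sign of the shift, while its size runs from -1.3 kcal/mol to -0.3 kcal/mol. Carried out on this step, the rule gives 11.5 kcal/mol less 0.7 kcal/mol, that is 10.8 kcal/mol; the barrier computed in the SMD model of acetonitrile is 11.1 kcal/mol; the two lie 0.3 kcal/mol apart, inside the margin; had nothing been taken off, 0.4 kcal/mol would lie between the two.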